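What sits at the reacting atoms? The nitrile imine `[CH:6]#[N+:1][NH-:7]` carries a hydrogen on C6 and a hydrogen on N7, with N1 between them. N1 bears a formal positive charge and N7 a formal negative one. The alkyne `[CH:9]#[C:2]c1ccccc1F` has a hydrogen on C9 and a phenyl ring on C2, and that ring holds a fluorine next to its point of attachment.

What do the two molecules make of each other? The full drawing is `[CH:6]#[N+:1][NH-:7].Fc1ccccc1[C:2]#[CH:9]>>Fc1ccccc1-[c:2]1[cH:6][n:1][nH:7][cH:9]1`. The step drawn here, read from left to right, is a 1,3-dipolar cycloaddition of a nitrile imine to an alkyne. Two bonds form, C6-C2 and N7-C9, and a ring of five atoms closes.

What should the step cost? The forecaster reasoned that a dipole with hydrogen on both ends would be very reactive. A small energy gap to the frontier orbitals of the alkyne should help. The aryl group should conjugate with the triple bond and lower its empty orbital, and the fluorine should pull a little further the same way. The forecaster judged the orientation drawn here to be the less favoured one. It reasoned that the carbon end of the dipole would prefer the unsubstituted alkyne carbon, whereas here C6 would meet the aryl-bearing C2. That penalty was expected to add to the barrier.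

What should it release? The forecaster reasoned that trading a triple bond and a high-energy dipole for two sigma bonds and an aromatic ring would make the step strongly downhill.

How high is the climb? The setting, unless another is named: electronic energy, ωB97M-V/def2-TZVP//B3LYP-D3(BJ)/def2-SVP, the gas phase, with a barrier measured from the separated molecules. In the calculation the step meets a barrier that comes to 9.4 kcal/mol above the separated molecules, in electronic energy at ωB97M-V/def2-TZVP//B3LYP-D3(BJ)/def2-SVP in the gas phase. The blind forecast of 11.0 kcal/mol for the barrier in electronic energy above the separated molecules at ωB97M-V/def2-TZVP//B3LYP-D3(BJ)/def2-SVP in the gas phase turned out 1.6 kcal/mol too high, which counts as a hit.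

What becomes of that number once the vibrations of the nuclei count? Zero-point energy is the vibrational energy that a molecule keeps even at absolute zero. With that term included, the step has a barrier that comes to 10.4 kcal/mol above the separated molecules, in electronic energy with zero-point energy at ωB97M-V/def2-TZVP//B3LYP-D3(BJ)/def2-SVP in the gas phase. Enthalpy brings a barrier that comes to 9.9 kcal/mol above the separated molecules, in enthalpy at ωB97M-V/def2-TZVP//B3LYP-D3(BJ)/def2-SVP in the gas phase. The free energy then comes out as a barrier that comes to 21.5 kcal/mol above the separated molecules, in free energy (harmonic, 1 atm) at ωB97M-V/def2-TZVP//B3LYP-D3(BJ)/def2-SVP in the gas phase. The Grimme treatment of the low modes yields a barrier that comes to 22.3 kcal/mol above the separated molecules, in free energy (low modes after Grimme, 1 atm) at ωB97M-V/def2-TZVP//B3LYP-D3(BJ)/def2-SVP in the gas phase. The other standard state brings a barrier that comes to 19.6 kcal/mol above the separated molecules, in free energy (harmonic, 1 M) at ωB97M-V/def2-TZVP//B3LYP-D3(BJ)/def2-SVP in the gas phase, and with the Grimme treatment a barrier that comes to 20.4 kcal/mol above the separated molecules, in free energy (low modes after Grimme, 1 M) at ωB97M-V/def2-TZVP//B3LYP-D3(BJ)/def2-SVP in the gas phase.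

Where does the step lead? The path has a reaction energy that comes to -106.3 kcal/mol between the minima at the two ends of the path, in electronic energy at ωB97M-V/def2-TZVP//B3LYP-D3(BJ)/def2-SVP in the gas phase. The same path shows a reaction energy that comes to -103.5 kcal/mol between the minima at the two ends of the path, in electronic energy at B3LYP-D3(BJ)/def2-SVP in the gas phase. The overall reaction has a reaction energy that comes to -111.9 kcal/mol between the separate, relaxed molecules of the two sides, in electronic energy at ωB97M-V/def2-TZVP//B3LYP-D3(BJ)/def2-SVP in the gas phase. The blind forecast of -86.0 kcal/mol for the reaction energy in electronic energy between the separate, relaxed molecules of the two sides at ωB97M-V/def2-TZVP//B3LYP-D3(BJ)/def2-SVP in the gas phase turned out 25.9 kcal/mol too high.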